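`[H]/[N:8]=[C:5](\C)[C:4](=C)[C:1](C)=O`

Four atoms make up the ring at the saddle point, C1, C4, C5 and N8, and the step as drawn is `[H]/[N:8]=[C:5](\C)[C:4](=C)[C:1](C)=O>>C=[C:4]=[C:5](C)[NH:8][C:1](C)=O`. In this step a carbon-nitrogen bond forms, a carbon-carbon bond breaks, a carbon-carbon single bond becomes a double bond and a carbon-nitrogen double bond becomes a single bond; the steps of its class, steps that start from one molecule, taken from a public data set and computed anew, all share this pattern of bonds between the same elements. In the steps of one class the same bonds change and the same ones share an atom; the members have at most 10 non-hydrogen atoms.

Reactant first, for my notes: an open chain with an imine and a ketone joined through C4. C5 is the imine carbon. It carries a methyl group and is double-bonded to N8, and N8 carries one hydrogen. C4 stands next to C5, carries a methylene end through a double bond, and holds C1 by a single bond. C1 is the ketone carbon, with its own methyl group and the carbonyl oxygen, which makes it the carbon of an acetyl group sitting on C4.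

The step takes that acetyl group from C4 to N8. C1-C4 breaks and C1-N8 forms. C4-C5 rises to a double bond, and C5-N8 drops to a single bond. The product is an allene and an amide in one molecule: C4 now bears two double bonds, one to the methylene end and one to C5, and N8 now bears the acetyl group and its hydrogen, with C5 as its third neighbour.

The two barriers told here count from the minimum at the reactant end of the path; in this class one molecule passes through the saddle point; all at B3LYP-D3(BJ)/def2-SVP in the gas phase, the geometries and harmonic frequencies too. To the electronic barrier is added the change in zero-point energy, the energy that a molecule's vibrations keep even at absolute zero. For this step the calculation gives 48.9 kcal/mol in electronic energy and 46.7 kcal/mol with zero-point energy: its correction is -2.2 kcal/mol. 281 steps of the class are counted: their median correction is -2.1 kcal/mol, and four of five run from -3.2 kcal/mol to -1.4 kcal/mol; this step's correction lies inside that range. Taking 2.1 kcal/mol off the electronic barrier of each of these steps gave the one with zero-point energy to within 1.1 kcal/mol in at least four cases in five: the margin to keep. Applied here the rule yields 46.8 kcal/mol, the calculation 46.7 kcal/mol; that leaves 0.1 kcal/mol, which is inside the margin.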